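Read by their atom labels, the bonds to be made and broken stand in the reaction as drawn: `COC(=O)C[C:4]#[N+:3][S-:1].C/[CH:2]=[CH:9]/OC(F)(F)F>>COC(=O)C[C:4]1=[N:3][S:1][C@H:9](OC(F)(F)F)[C@H:2]1C`. As drawn, from left to right, this step is a 1,3-dipolar cycloaddition of a nitrile sulfide to an alkene. Two bonds have to be made, C4-C2 and S1-C9, and no pair of bonded atoms comes apart. On the left stands the nitrile sulfide `COC(=O)C[C:4]#[N+:3][S-:1]`, a chain in which C4 is triply bonded to N3 and S1 is the terminal atom on N3. N3 bears a formal positive charge and S1 a formal negative charge. C4 carries a methylene group, and that methylene is joined to the carbonyl carbon of a methyl ester. Its partner is the alkene `C/[CH:2]=[CH:9]/OC(F)(F)F`, with C2 double-bonded to C9. C2 carries a methyl group and one hydrogen. C9 carries one hydrogen and the oxygen of a trifluoromethoxy group, and the methyl group and this oxygen stand trans across the double bond as drawn. On the right stands one neutral molecule, `COC(=O)C[C:4]1=[N:3][S:1][C@H:9](OC(F)(F)F)[C@H:2]1C`, with a five-membered ring of C4, N3, S1, C9 and C2. In that ring C4-N3 is drawn as a double bond, where the left side has a triple bond, and C2-C9 drops to a single bond. N3 and S1 carry no formal charge in the product. C9 now bears sulfur and oxygen on one carbon, and C2 is bonded to C4, C9, its methyl group and its hydrogen. Both C9 and C2 are drawn as stereocentres. Both levels are run on one set of geometries, from B3LYP-D3(BJ)/def2-SVP; the energies are electronic, in the gas phase; by reaction energy is meant the difference between the separate, relaxed molecules of the two sides. At M06-2X/def2-TZVP this step's reaction energy is -47.9 kcal/mol; at ωB97M-V/def2-TZVP it is -54.5 kcal/mol: a shift of -6.6 kcal/mol. Within the class, over 792 counted steps, shifts run from -6.6 kcal/mol to -5.3 kcal/mol in eight cases of ten, with a median of -6.0 kcal/mol; this step is among those counted and lies at the lower end of that span. With a further step of this class in hand, take 6.0 kcal/mol off the value at M06-2X/def2-TZVP, and the result estimates that step's reaction energy at ωB97M-V/def2-TZVP, allowing 0.7 kcal/mol, as far as that span reaches from the median; such a margin covers the move from one level to the other and says nothing of the error left at the second. On this step: -47.9 kcal/mol less 6.0 kcal/mol gives -53.9 kcal/mol, against -54.5 kcal/mol at ωB97M-V/def2-TZVP, 0.6 kcal/mol away, inside the margin.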